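`[N-:1]=[N+:8]=[O:9].Fc1ccc([C:7]#[CH:4])cc1`

The ring to watch has five atoms, N1, N8, O9, C4 and C7, and it stands closed on the product side of `[N-:1]=[N+:8]=[O:9].Fc1ccc([C:7]#[CH:4])cc1>>Fc1ccc(-[c:7]2[n:1][n:8][o:9][cH:4]2)cc1`. The step drawn here, read from left to right, is a 1,3-dipolar cycloaddition of nitrous oxide to an alkyne. Left side, first molecule: nitrous oxide, a chain of three heavy atoms with N8 in the middle, drawn with two double bonds, the formal negative charge on N1 and the formal positive charge on N8. Its two ends are N1 and O9. Second molecule: a terminal alkyne in which C4 carries one hydrogen, C7 carries a para-fluorophenyl group, and C4-C7 is the triple bond. Right side: one neutral molecule, an oxadiazole with the hydrogen on C4 and the para-fluorophenyl group on C7. Two bonds are new there. O9-C4 forms between the oxygen end of the chain and the hydrogen-bearing carbon, and N1-C7 forms between the nitrogen end and the aryl-bearing carbon. No connection between two atoms is gone on the product side; what changes in the old bonds is their multiplicity as drawn. O9-N8, double in the chain, drops to a single bond. C4-C7, triple in the alkyne, is a ring bond on the right. In this class two molecules become one; both reaction energies are taken between the separate, relaxed molecules of the two sides, the reactant side's energy being taken off the product side's; everything here is at B3LYP-D3(BJ)/def2-SVP in the gas phase, the geometries and harmonic frequencies too. This step's reaction energy: -44.3 kcal/mol in electronic energy, -40.7 kcal/mol with zero-point energy; the correction is +3.6 kcal/mol. Zero-point energy is what vibrations hold even at absolute zero, and the correction is its change from the reactant side to the product side; where two molecules join, part of their translation and rotation turns into new vibrations, which add to the product side's zero-point energy. Over all 30,156 computed steps in which two molecules become one, whatever their class, none larger than 28 non-hydrogen atoms, the corrections have +4.5 kcal/mol as their median, and four in five of them lie from +3.4 kcal/mol to +5.6 kcal/mol; without a class to go by, the rule by the count of molecules gives the estimate: the electronic reaction energy plus 4.5 kcal/mol, with a margin of 1.1 kcal/mol. That count is mostly of cycloadditions, though, and a whole class of any kind can lie outside its margin. For the 119 steps counted in this class alone the correction has a median of +3.6 kcal/mol and spans +3.3 kcal/mol to +3.8 kcal/mol in four cases of five; the step told here stands inside that range. With the class known, add 3.6 kcal/mol to a further step's electronic reaction energy to get the one with zero-point energy, with a margin of 0.3 kcal/mol, and at least four in five of the counted corrections lie that near the median; the two margins come from how far the corrections scatter; the error of the level itself is in neither. The rule by the count of molecules, worked on this step, gives -39.8 kcal/mol where the calculation has -40.7 kcal/mol: 0.9 kcal/mol apart, inside that rule's margin of 1.1 kcal/mol. With the class's median, -44.3 kcal/mol plus 3.6 kcal/mol, the estimate for this step, -40.7 kcal/mol, meets the computed value to the tenth; the nearer estimate is the class's.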